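The forecaster saw the drawn structures, the bonds that change, the level and the medium; it saw no number of the calculation, neither an energy nor a length. It had no transition state to look at. The step as drawn is `C=C[N:4]=[N+:6]=[N-:9].COC(OC)/[CH:8]=[CH:1]/C>>C=C[N:4]1[N:6]=[N:9][C@@H:8](C(OC)OC)[C@@H:1]1C`. The step drawn here, read from left to right, is a 1,3-dipolar cycloaddition of an azide to an alkene. Partner A is `C=C[N:4]=[N+:6]=[N-:9]`, which bears N4, N6 and N9, and partner B is `C/[CH:1]=[CH:8]/C(OC)OC`, which bears C1 and C8.

On partner A the vinyl group stands on N4, and N9 is the terminal nitrogen. On partner B a double bond joins C1 and C8, with a methyl group on C1 and the dimethyl acetal group on C8. N4-C1 and N9-C8 form, and a five-membered ring closes through N4, N6, N9, C8 and C1. N4-N6 and C1-C8 each drop to a single bond.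

The forecaster reasoned that neither substituent on the alkene would be strongly activating. It thought the vinyl group on N4 would slightly lower the reactivity of the azide. The forecaster inferred a value for the barrier from these two points. For the new bonds, the forecaster reasoned that the terminal N9 should lead, with the larger orbital coefficient on its side. It argued that the group on C8 should stabilise a partial charge better. The forecaster expected N4 to lag, bearing the vinyl group and approaching C1 with its methyl group. The forecaster expected N9-C8 to be the shorter of the two forming distances and N4-C1 the longer. It expected both distances to stay far from their single-bond values and both partners to be only partly distorted. The forecaster concluded that the transition state should be central, midway between reactants and product.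

The path has a single stage, and its saddle point has a single imaginary frequency of 345i cm-1. Take the new bond on the terminal nitrogen. The optimised structure has N9-C8 at 2.15 Å at the transition state. The forecast of 2.15 Å for N9-C8 turned out exactly right, which counts as a hit. At the nitrogen bearing the vinyl group, the computed geometry shows N4-C1 at 2.18 Å. The forecast of 2.30 Å for N4-C1 turned out 0.12 Å too long, which counts as a hit. For scale, the calculation places N4-C1 at 1.47 Å at the product end of the path and N9-C8 at 1.49 Å.

How far have the bonds come? By bond order is meant the Wiberg bond order in the IAO basis, by charge the IAO charge, at B3LYP-D3(BJ)/def2-SVP. The two new bonds carry an N4-C1 bond order of 0.30 at the transition state and an N9-C8 bond order of 0.35. Within the azide and the alkene, the saddle point has an N4-N6 bond order of 1.39, a C1-C8 bond order of 1.53 and an N6-N9 bond order of 2.10. N4-C1 has covered 31% of the way to its product bond order, and N9-C8 has covered 36% of the way to its product bond order. On average the two forming bonds stand at 33% of their change in bond order, with a synchronicity of 0.93 at the transition state. The blind forecast that the transition state would be central does not hold: the saddle point is early.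

Now the energy of the step. Unless something else is named, barriers are counted from the separated molecules and given in electronic energy, in the gas phase, at ωB97M-V/def2-TZVP//B3LYP-D3(BJ)/def2-SVP. The cost of the saddle point divides into the distortion of each partner and the interaction between them. The electronic distortion energy of partner B at B3LYP-D3(BJ)/def2-SVP in the gas phase, 7.9 kcal/mol, is smaller than that of partner A, 21.1 kcal/mol. The 21.1 kcal/mol of electronic energy to distort partner A, the 7.9 kcal/mol of electronic energy to distort partner B and the electronic interaction energy of -16.5 kcal/mol between them add up to the barrier of 12.5 kcal/mol in electronic energy above the separated molecules at B3LYP-D3(BJ)/def2-SVP in the gas phase. Between the two ends of the step lies a reaction energy that comes to -35.3 kcal/mol in electronic energy between the separate, relaxed molecules of the two sides at ωB97M-V/def2-TZVP//B3LYP-D3(BJ)/def2-SVP in the gas phase. The step has an 18.9 kcal/mol barrier in electronic energy above the separated molecules at ωB97M-V/def2-TZVP//B3LYP-D3(BJ)/def2-SVP in the gas phase. The blind forecast of 20.0 kcal/mol for the barrier in electronic energy above the separated molecules at ωB97M-V/def2-TZVP//B3LYP-D3(BJ)/def2-SVP in the gas phase turned out 1.1 kcal/mol too high, which counts as a hit.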